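I start with the drawing, `C/[N:8]=[C:9](\C1OCCO1)[O:4][c:6]1ccccc1`. C9 carries three things: a double bond to N8, which bears a methyl group; O4, which bears the phenyl ring through C6; and the 1,3-dioxolan-2-yl group. The other member is `CC/[C:9](=[N:8]\C)[O:4][c:6]1ccccc1`, with an ethyl group on C9 and everything else alike. That is the one change. The step as drawn is `C/[N:8]=[C:9](\C1OCCO1)[O:4][c:6]1ccccc1>>C[N:8]([C:9](C1OCCO1)=[O:4])[c:6]1ccccc1`. C6-N8 forms and C6-O4 breaks. The phenyl ring moves from O4 to N8. O4-C9 rises to a double bond and C9-N8 drops to a single bond. C9 stands in neither the forming nor the breaking bond, yet it is bonded to both N8 and O4. So the varied group sits right next to the two atoms that swap the ring.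

What would that group do? The forecaster reasoned that the ethyl group would raise the electron density on N8 and make it a better nucleophile toward C6. It reasoned that the acetal carbon of the 1,3-dioxolan-2-yl group would withdraw electrons from C9 and hence from N8. The forecaster thought that group would also stabilise negative charge on the N8-C9-O4 unit and partly offset the lost nucleophilicity. It judged that the lost nucleophilicity would outweigh this offset. The forecaster concluded that the ethyl member would have the lower barrier, and it expected the gap to be clear.

Barriers are counted from the reactant at its lowest located minimum; unless something else is named they are given in electronic energy, in the gas phase, at ωB97M-V/def2-TZVP//B3LYP-D3(BJ)/def2-SVP. The blind forecast that the ethyl member would have the lower barrier holds: the barrier in electronic energy above the reactant at its lowest located minimum at ωB97M-V/def2-TZVP//B3LYP-D3(BJ)/def2-SVP in the gas phase for the 1,3-dioxolan-2-yl member, 42.0 kcal/mol, is higher than that for the ethyl member, 40.9 kcal/mol. On the size of the gap, the blind forecast of 2.0 kcal/mol for the gap by which the ethyl member would lie below the other, both barriers taken in electronic energy above the reactant at its lowest located minimum at ωB97M-V/def2-TZVP//B3LYP-D3(BJ)/def2-SVP in the gas phase, came out 0.9 kcal/mol too large, which counts as a hit. I fix the difference from one member to the other: the barrier in electronic energy above the reactant at its lowest located minimum at ωB97M-V/def2-TZVP//B3LYP-D3(BJ)/def2-SVP in the gas phase of the 1,3-dioxolan-2-yl member lies 1.1 kcal/mol above that of the ethyl member.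

Now I go to the transition states. The group stands on C9, and C9 is bonded to N8. The bond to ask about next is C6-N8. C6-N8 at the transition state of the 1,3-dioxolan-2-yl member, 1.88 Å, is longer than that bond at the transition state of the ethyl member, 1.83 Å. Then I take the bond to the leaving oxygen, C6-O4. C6-O4 at the transition state of the 1,3-dioxolan-2-yl member, 1.75 Å, is longer than that bond at the transition state of the ethyl member, 1.71 Å.

I turn to the reacting atoms. Bond orders are Wiberg bond orders in the IAO basis and charges are IAO charges, at B3LYP-D3(BJ)/def2-SVP. The two members are about the same in the charge on C6, the charge on O4 and the charge on N8, all at the transition state. As for the place of the saddle point on the path, the transition state is central in both members.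

Where does the step end? The reaction energy in electronic energy between the separate, relaxed molecules of the two sides at ωB97M-V/def2-TZVP//B3LYP-D3(BJ)/def2-SVP in the gas phase for the ethyl member, -20.7 kcal/mol, and that for the 1,3-dioxolan-2-yl member, -21.5 kcal/mol, are about the same.

A final check on the barriers: the barrier in electronic energy above the reactant at its lowest located minimum at B3LYP-D3(BJ)/def2-SVP in the gas phase for the ethyl member, 40.5 kcal/mol, and that for the 1,3-dioxolan-2-yl member, 40.9 kcal/mol, are about the same.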